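In `C/[C:8](=[CH:1]/N)[CH2:7][CH:4]=O` the atom C1 carries an amino group and is joined by a double bond to C8. C8 also bears a methyl group and the methylene carbon C7. On C7 hangs the aldehyde carbon C4, with its oxygen and one hydrogen.

What has to change to reach `C[C:8]([C@H:1](N)[CH:4]=O)=[CH2:7]`? The formyl group leaves C7 and arrives at C1. The bond C7-C4 breaks and the new bond C4-C1 forms. In the drawn structures C8-C1 drops to a single bond, and C7-C8 rises to a double bond. The amino group stays on C1, the methyl group stays on C8, and C7 ends as a terminal methylene carbon.

Which atoms take part at the saddle point? They are C1, C8, C7 and C4, and in the transition state the reacting atoms form a ring of four atoms. The migrating carbon C4 is the one member of that ring bound to oxygen.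

How high is the climb, and from where is it counted? One convention comes ahead of any energy: barriers are counted from the minimum at the reactant end of the path; unless something else is named they are given in electronic energy, in the gas phase, at B3LYP-D3(BJ)/def2-SVP. The saddle point and the minima on both sides were optimised at B3LYP-D3(BJ)/def2-SVP, and every other level is a single point on those structures.

What does the step cost at the level of the geometries? The calculation finds a barrier of 62.1 kcal/mol in electronic energy above the minimum at the reactant end of the path at B3LYP-D3(BJ)/def2-SVP in the gas phase. The two ends of the path are separated by a reaction energy in electronic energy between the minima at the two ends of the path at B3LYP-D3(BJ)/def2-SVP in the gas phase that comes to 10.2 kcal/mol.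

What comes out with the next level on these structures? The single points yield a barrier of 60.9 kcal/mol in electronic energy above the minimum at the reactant end of the path at M06-2X/def2-TZVP//B3LYP-D3(BJ)/def2-SVP in the gas phase. As for the shift, going from B3LYP-D3(BJ)/def2-SVP to M06-2X/def2-TZVP//B3LYP-D3(BJ)/def2-SVP, in electronic energy in the gas phase, lowers the barrier, counted from the minimum at the reactant end of the path, by 1.1 kcal/mol. For the product side the result is a reaction energy in electronic energy between the minima at the two ends of the path at M06-2X/def2-TZVP//B3LYP-D3(BJ)/def2-SVP in the gas phase that comes to 7.8 kcal/mol.

What does the third level give? Here the formyl shift has a barrier of 62.7 kcal/mol in electronic energy above the minimum at the reactant end of the path at ωB97M-V/def2-TZVP//B3LYP-D3(BJ)/def2-SVP in the gas phase. The end points of the path show a reaction energy in electronic energy between the minima at the two ends of the path at ωB97M-V/def2-TZVP//B3LYP-D3(BJ)/def2-SVP in the gas phase that comes to 7.4 kcal/mol. Against the level of the geometries, going from B3LYP-D3(BJ)/def2-SVP to ωB97M-V/def2-TZVP//B3LYP-D3(BJ)/def2-SVP, in electronic energy in the gas phase, moves the barrier, counted from the minimum at the reactant end of the path, by 0.7 kcal/mol, which counts as about the same.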